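Look first at what sits on the reacting atoms in `N[C:7]1(N)[CH:9]=[N:8][CH:2]=[CH:6]1`. You have a ring of five atoms as drawn, four carbons and one nitrogen. C7 is the only saturated ring carbon, and it carries two amino groups. Its ring neighbours are C9 and C6. C9 is drawn with a double bond to N8, N8 is joined to C2, and C2 is drawn with a double bond to C6.

What has to happen to reach `N[C:7](N)=[CH:6][CH:2]=[N+:8]=[CH-:9]`? One bond breaks: C7-C9 is lost, and the ring is open. In the drawn product C7-C6 rises to a double bond, C6-C2 drops to a single bond, and C2-N8 rises to a double bond. N8 now bears a formal positive charge and C9, the chain terminus, a formal negative one.

What would you say with the structures alone? The forecaster reasoned that the amino lone pairs could support positive character growing at C7 as the bond stretches. It thought that negative charge on C9 would be poorly placed, so the open chain should lie high above the ring. The forecaster concluded that the saddle point should therefore look like the product. It also expected the pi bonds to shift continuously with the cleavage, so that no intermediate stop should appear. The forecaster judged that breaking a carbon-carbon sigma bond toward such a terminus should be costly even with two amino groups pushing.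

Now walk the path from the ring end. Two conventions come with us: barriers are counted from the minimum at the reactant end of the path; unless something else is named they are given in electronic energy, in the gas phase, at B3LYP-D3(BJ)/def2-SVP, and charges are IAO charges and bond orders are Wiberg bond orders in the IAO basis.

Keep your eye on the breaking bond and on the energy beside it: at 26% of the stretch of the path in which the bonds change the electronic energy at B3LYP-D3(BJ)/def2-SVP in the gas phase is 22.1 kcal/mol above the minimum at the reactant end of the path, with C7-C9 at 1.89 Å (bond order 0.73).

Where is the top? In the calculation the transition state lies at 70% of the stretch of the path in which the bonds change. How high is it? The climb comes out as a 36.6 kcal/mol barrier in electronic energy above the minimum at the reactant end of the path at B3LYP-D3(BJ)/def2-SVP in the gas phase, and the second level, on the same geometries, gives a 45.7 kcal/mol barrier in electronic energy above the minimum at the reactant end of the path at ωB97M-V/def2-TZVP//B3LYP-D3(BJ)/def2-SVP in the gas phase. On the height, the blind forecast of 32.0 kcal/mol for the barrier in electronic energy above the minimum at the reactant end of the path at B3LYP-D3(BJ)/def2-SVP in the gas phase came out 4.6 kcal/mol too low. As for the position of the saddle point, the blind forecast that the transition state would be late holds: judged by how far the bond changes have come, the transition state is late.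

Beyond the top, look again at the gap between C7 and C9 and at the energy that remains near the product end: at 97% of the stretch of the path in which the bonds change the electronic energy at B3LYP-D3(BJ)/def2-SVP in the gas phase is 33.5 kcal/mol above the minimum at the reactant end of the path, with C7-C9 at 2.80 Å (bond order 0.10).

Does the path pause anywhere between ring and chain? The blind forecast that the path would run in one stage holds: the path has a single stage.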